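`C[C:10](=O)[CH:8](C)[NH:4][NH:12]C>>C/[N:12]=[NH+:4]/[CH-:8]C.C[CH:10]=O` is the first reaction, `O=[CH:13][N:2](O)[CH2:5][OH:3]>>O[N:2]=[CH2:5].O=[CH:13][OH:3]` the second reaction. Between the hydrazino ketone that hands a hydrogen to its departing acetyl group and the hydroxymethyl formamide that hands a hydroxyl group to its departing formyl group, which has the higher barrier in electronic energy, which in free energy, and what becomes of the gap on the way?

The reactant of the first reaction, `C[C:10](=O)[CH:8](C)[NH:4][NH:12]C`, is a hydrazine with a substituent on each nitrogen. N12 bears a methyl group and the hydrogen H12. N4 bears a hydrogen of its own and the carbon C8. C8 in turn carries a methyl group, a hydrogen and the acetyl group, whose carbonyl carbon is C10. C8-C10 breaks, and the acetyl group leaves the chain. N12-H12 breaks too. C10-H12 forms, and the acetyl group ends as acetaldehyde, `C[CH:10]=O`. The aldehyde hydrogen of this product is H12, a hydrogen that began on nitrogen. The carbonyl oxygen on C10 and the methyl group on C10 are carried along unchanged. N4-N12 rises to a double bond. The fragment that stays, `C/[N:12]=[NH+:4]/[CH-:8]C`, is drawn with a positive formal charge on N4 and a negative formal charge on C8. C8 keeps its methyl group and its hydrogen, N4 keeps its hydrogen, and N12 keeps its methyl group. The reacting atoms H12, N12, N4, C8 and C10 form a ring of five atoms at the saddle point.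

The reactant of the second reaction, `O=[CH:13][N:2](O)[CH2:5][OH:3]`, is a formamide whose nitrogen N2 carries three groups: the formyl group with the carbon C13, a hydroxyl group, and a hydroxymethyl group made of C5 and the hydroxyl oxygen O3. N2-C13 breaks, and the formyl group leaves the nitrogen. C5-O3 breaks, and the hydroxyl group leaves the methylene carbon with its hydrogen still on O3. C13-O3 forms, which turns the formyl group into formic acid, `O=[CH:13][OH:3]`. The carbonyl oxygen and the hydrogen on C13 are carried along unchanged. C5-N2 rises to a double bond, and what stays is the oxime of formaldehyde, `O[N:2]=[CH2:5]`, with the hydroxyl group on N2 untouched. The reacting atoms C13, O3, C5 and N2 form a ring of four atoms at the saddle point.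

Read off the drawings, the two reactions are alike in several points. In each, a carbonyl carbon gives up one bond to the skeleton and takes a new partner from elsewhere on the same skeleton, and a small carbonyl compound is set free. In each, the fragment that stays has a double bond at nitrogen that the reactant did not have. They part in what travels: a bare hydrogen in the hydrazino ketone, a whole hydroxyl group in the formamide. They part in the atom that the acyl group leaves, a carbon in the hydrazino ketone and a nitrogen in the formamide. They part in the new double bond, which joins two nitrogens in one case and a carbon and a nitrogen in the other. The fragment left by the hydrazino ketone is drawn with two formal charges, the oxime with none. On the atoms at the changing bonds and on the count of molecules, one or more of the bonds that form or break in the first reaction end at a hydrogen atom, in the second reaction none does; both start from one molecule and end as more than one.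

Each barrier is counted from the minimum at the reactant end of the path; all stand at ωB97M-V/def2-TZVP on geometries from B3LYP-D3(BJ)/def2-SVP in the gas phase. Zero-point and thermal terms come from a frequency calculation at B3LYP-D3(BJ)/def2-SVP, at 298.15 K. For the first reaction, in kcal/mol: 64.9 in electronic energy, 60.2 with zero-point energy, 60.3 as an enthalpy, 60.0 as a free energy (harmonic, 1 atm), 60.1 as a free energy (low modes after Grimme, 1 M). From electronic energy to free energy, the second reaction's barrier in kcal/mol reads 60.2 (electronic energy), 57.8 (zero-point energy added), 57.4 (enthalpy), 58.6 (free energy, harmonic, 1 atm), 58.4 (free energy, low modes after Grimme, 1 M). Moving the standard state from 1 atm to 1 M leaves both free-energy barriers as they are: in each reaction one species goes in and one saddle point comes out. Apart from the standard state, the last step moves the first reaction's barrier by +0.1 and the second's by -0.2 kcal/mol: the low modes' treatment after Grimme.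

With the hydrogen shift of the hydrazino ketone set beside the hydroxyl shift of the formamide, in electronic energy the first reaction's barrier is the higher by 4.7 kcal/mol, in free energy (low modes after Grimme, 1 M) by 1.7 kcal/mol: the gap has shrunk by 3.0 kcal/mol. For the hydrazino ketone and its kin, with a hydrogen on its way from nitrogen to carbon, the calculation finds: -4.7 kcal/mol is the first reaction's zero-point step; the 268 reactions from one molecule, where a hydrogen goes from nitrogen to carbon, have a median of -3.8, with the first tenth at -5.5 and the last at -2.9 kcal/mol: it lies between the two tenths. The formamide's ring of four heavy atoms has a family of its own: among the 2,894 reactions from one molecule with no hydrogen among the atoms whose bonds form or break, whose changing bonds close a ring of four, the zero-point step has a median of -1.9 and its first and last tenth at -3.3 and -0.8 kcal/mol: the second reaction's, -2.4 kcal/mol, lies between these two tenths. Hydrogen travels in one drawing and stays put in the other; computed side by side, zero-point energy shifts the first reaction's barrier by -4.7 and the second reaction's by -2.4 kcal/mol; 2.3 kcal/mol lies between the two steps, and the lower one is the first reaction's. Counted off the drawings, the hydrazino ketone has twelve bonds to hydrogen and the formamide five; the first reaction has twelve modes above 2,500 cm-1 in the reactant and eleven at the saddle point; the second has five and five; in both the first count equals the number of bonds to hydrogen atoms. Sorted for the hydrazino ketone and the formamide alike, the modes above 2,500 cm-1 move the first reaction's barrier by -4.9 and the second's by 0.0 kcal/mol: the first reaction's part is the lower by 4.9 kcal/mol; all other modes together move the first's by +0.2 and the second's by -2.4 kcal/mol. Across pairs of one hydrogen shift and one shift of heavy atoms, the zero-point step is the lower where a hydrogen is among the atoms whose bonds form or break, as in 78 of 100 pairs of this kind. The modes above 2,500 cm-1 are the stretches of the bonds to hydrogen; in the first reaction the hydrogen whose bond breaks has no such stretch at the saddle point, and that stretch's zero-point energy comes off the barrier.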